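Let us start with what the forecaster could see, and what it could not. It could see the structures and the list of bonds that change. It could see the level of theory, the medium and the question asked. It could see no number of the calculation, and neither can you yet. Here is the step as drawn: `C[c:8]1[n:5][n:7][n:2](-c2cccc(-c3ccccc3F)c2)[n:1]1>>C[C:8]#[N+:1][N-:2]c1cccc(-c2ccccc2F)c1.[N:5]#[N:7]`. As drawn, from left to right, this step is a loss of dinitrogen from a 2,5-disubstituted tetrazole to a nitrile imine.

What do you see in that drawing? You see a ring of five atoms, and going round it you meet C8, N5, N7, N2 and N1. Four of the five are nitrogen. C8 bears a methyl group. N2 bears a phenyl ring, and that ring carries a second phenyl ring with one fluorine on it. Which bonds go? C8-N5 breaks and N2-N7 breaks, so N5 and N7 leave as dinitrogen. What stays behind is an open chain of C8, N1 and N2, with the methyl group on one end and the aryl group on the other. C8-N1 is drawn as a triple bond in that chain, and N5 and N7 are joined by a triple bond in the departing molecule. No bond forms between the two fragments.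

Now think along with the forecaster. What would the barrier have to pay for? The forecaster reasoned that breaking the two ring bonds would carry the whole cost. It expected the new dinitrogen to repay only part of that cost. The forecaster judged the methyl group a poor stabilizer of the cationic end of the product, and it expected this substrate to part with dinitrogen less readily than one with an aryl group in that place. The step as a whole was expected to cost energy, since a ring would be traded for an open dipole and a small molecule. Where should the transition state lie, then? The forecaster concluded that it should lie late, with both breaking bonds stretched and the dinitrogen nearly formed. Which bond should stretch the more? The forecaster expected C8-N5, because the carbon end should begin forming its triple bond readily and carbon-nitrogen bonds should lengthen further before breaking. The forecaster reasoned that N2-N7 would stretch less, next to a nitrogen that should carry negative charge.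

Now to the calculation, and to the ground rules for its energies. The level is ωB97M-V/def2-TZVP//B3LYP-D3(BJ)/def2-SVP in the gas phase and the energies are given in electronic energy, unless something else is named; a barrier is counted from the minimum at the reactant end of the path.

How high is the climb? On the geometries optimised at B3LYP-D3(BJ)/def2-SVP, the saddle point's and those of the minima on both sides, the barrier in electronic energy above the minimum at the reactant end of the path in the gas phase comes to 39.4 kcal/mol at B3LYP-D3(BJ)/def2-SVP, 38.8 kcal/mol at B3LYP-D3(BJ)/6-31G(d), 45.6 kcal/mol at M06-2X/def2-TZVP, 46.4 kcal/mol at ωB97X-D/6-311+G(d,p) and 46.9 kcal/mol at ωB97M-V/def2-TZVP. The blind forecast of 39.0 kcal/mol for the barrier in electronic energy above the minimum at the reactant end of the path at ωB97M-V/def2-TZVP//B3LYP-D3(BJ)/def2-SVP in the gas phase came out 7.9 kcal/mol too low. For the two ends of the path, the calculation has a reaction energy in electronic energy between the minima at the two ends of the path at ωB97M-V/def2-TZVP//B3LYP-D3(BJ)/def2-SVP in the gas phase that comes to 20.4 kcal/mol. What does a continuum solvent do to the barrier? Going from the gas phase to the SMD (solvation model based on density) continuum model of acetonitrile at B3LYP-D3(BJ)/def2-SVP, in electronic energy, raises the barrier, counted from the minimum at the reactant end of the path, by 1.4 kcal/mol. Going from the gas phase to the SMD (solvation model based on density) continuum model of toluene at B3LYP-D3(BJ)/def2-SVP, in electronic energy, raises the barrier, counted from the minimum at the reactant end of the path, by 1.2 kcal/mol.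

Now take the two ring bonds one at a time. The ring begins with a C8-N5 distance of 1.36 Å at the reactant end of the path. The optimised saddle point has a C8-N5 distance of 1.78 Å at the transition state. The forecast of 2.05 Å for C8-N5 came out 0.27 Å too long.

Turn to the other breaking bond. The reactant has an N2-N7 distance of 1.33 Å at the reactant end of the path. The saddle point has an N2-N7 distance of 2.19 Å at the transition state. The forecast of 1.90 Å for N2-N7 came out 0.29 Å too short.

Does the path pause anywhere on its way? The path has a single stage. What moves as the molecule crosses the top? The saddle point has a single imaginary frequency of 440i cm-1. Of the stretching of the two breaking bonds in the imaginary mode, C8-N5 makes up 88%. Of the stretching of the two breaking bonds in the imaginary mode, N2-N7 makes up 12%.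

How far have the bonds come by then? You need one more convention for that question. Bond orders are Wiberg bond orders in the IAO basis and charges are IAO charges, at B3LYP-D3(BJ)/def2-SVP. The two breaking bonds appear as C8-N5 with a bond order of 0.54 at the transition state and N2-N7 with a bond order of 0.31. The other two bonds appear as C8-N1 with a bond order of 1.90 and N7-N5 with a bond order of 2.52. And the charge on the aryl-bearing nitrogen? You meet N2 with a charge of 0.15 e at the reactant end of the path, and then N2 with a charge of -0.18 e at the transition state. As for the sequence, along the path N2-N7 changes before C8-N5. C8-N5 has covered 60% of the way to its product bond order at the transition state. N2-N7 has covered 76% of the way to its product bond order. On average the two breaking bonds stand at 68% of their change in bond order. The blind forecast that the transition state would be late holds: this is a late transition state.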